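`C[Si](C)(C)[N:8]=[N+:2]=[N-:5].N#C[C:6](C#N)=[CH2:1]>>C[Si](C)(C)[N:8]1[N:2]=[N:5][C:6](C#N)(C#N)[CH2:1]1`

`Fc1cccc([N:8]=[N+:2]=[N-:5])c1.N#C[C:6](C#N)=[CH2:1]>>N#C[C:6]1(C#N)[N:5]=[N:2][N:8](c2cccc(F)c2)[CH2:1]1`

The two reactions drawn here belong to one class: read from left to right, each is a 1,3-dipolar cycloaddition of an azide to an alkene.

The single change between the two structures is the group on N8: in the trimethylsilyl member a silicon atom bearing three methyl groups is bonded to N8, and in the 3-fluorophenyl member a benzene ring is bonded to N8 through one ring carbon, with a fluorine atom in the meta position to that carbon. Everything else in the two drawings is identical. Each azide is a chain of three nitrogens, N8, N2 and N5 in that order, with a formal positive charge on the middle atom N2 and a formal negative charge on the terminal atom N5. The alkene is the same molecule in both reactions: C1 is a methylene end, and C6 carries two cyano groups. In both reactions two new bonds form, N8-C1 and N5-C6, and no bond is drawn as breaking. The double bonds C1-C6 and N8-N2 each drop to a single bond. The changed group sits directly on N8, one of the two nitrogens that take on a new bond; the fluorine atom of the 3-fluorophenyl member lies further off, on the ring. Each product holds a ring of five atoms, N8, N2, N5, C6 and C1 in sequence, with a double bond drawn between N2 and N5. The two cyano groups stay on C6, C1 is a ring methylene, and the trimethylsilyl or 3-fluorophenyl group stays on N8.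

At 1.0 kcal/mol or less a gap counts as too close to call; each structure is the one optimised at B3LYP-D3(BJ)/def2-SVP, whatever the level of its energy; the kind of energy and the medium stay the same throughout: electronic energy, in the gas phase; the two barriers have the same kind of zero: the separated molecules.

For the trimethylsilyl member the barrier at M06-2X/def2-TZVP is 16.7 kcal/mol, for the 3-fluorophenyl member it is 17.8 kcal/mol; the trimethylsilyl member's is the lower by 1.1 kcal/mol.

At ωB97M-V/def2-TZVP the calculation gives 15.1 kcal/mol for the trimethylsilyl member and 15.9 kcal/mol for the 3-fluorophenyl member; at 0.8 kcal/mol apart the two are too close to call.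

Set against M06-2X/def2-TZVP, ωB97M-V/def2-TZVP moves the trimethylsilyl member's barrier by -1.6 kcal/mol and the 3-fluorophenyl member's by -1.9 kcal/mol; with its sign, as the 3-fluorophenyl member's barrier less the trimethylsilyl member's, the gap reads +1.1 kcal/mol and then +0.8 kcal/mol: a move of 0.3 kcal/mol.

Among 490 counted pairs that 505 reactions of the class form, a gap moves by 0.2 kcal/mol in the median where a barrier moves by 2.3 kcal/mol (sizes alone), and by 0.4 kcal/mol or less in eight pairs of ten; the order that is called at M06-2X/def2-TZVP, in 271 pairs, stands at ωB97M-V/def2-TZVP in 256, is turned round in none and is too close to call in 15; the count takes in this pair too.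

With a further pair of the class in view, the gap at ωB97M-V/def2-TZVP is estimated as the gap at M06-2X/def2-TZVP, plus or minus 0.4 kcal/mol in eight cases of ten; a barrier by itself moves by 2.3 kcal/mol in the median, at least twice as far as a gap (0.2 kcal/mol); these numbers leave aside how near either level comes to the truth.

With 0.3 kcal/mol, the move of this pair's gap lies within the allowance of 0.4 kcal/mol; the order of the two is called at M06-2X/def2-TZVP and too close to call at ωB97M-V/def2-TZVP.

How often such an estimate holds was counted on some computed cases of the class; for further cases it may hold less often.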